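At the reactant end of the path stand two molecules, the azimine `COC(=O)C[N-:5]/[N+:9](C)=[N:6]/C` and the alkyne `C[C:2]#[CH:3]`. The azimine is a chain of three nitrogen atoms. N5, at one end of the chain, carries the formal negative charge and a methylene group that leads to the methyl ester group; N9, in the middle, carries the formal positive charge and a methyl group; N6, at the other end, carries a methyl group and is joined to N9 by a double bond. The alkyne has C2, which bears a methyl group, joined by a triple bond to C3, which bears a hydrogen.

The reaction as drawn runs `COC(=O)C[N-:5]/[N+:9](C)=[N:6]/C.C[C:2]#[CH:3]>>COC(=O)C[N:5]1[N:9](C)[N:6](C)[CH:3]=[C:2]1C`. The step drawn here, read from left to right, is a 1,3-dipolar cycloaddition of an azimine to an alkyne. Reading the labels across the arrow, two bonds form, N6-C3 and N5-C2. The drawn product has a ring of five atoms, N5, N9, N6, C3 and C2, and its formal charges are gone. In that ring N6-N9 drops to a single bond, and C3-C2 is drawn as a double bond where the alkyne has a triple bond. N9-N5 is drawn single on both sides of the arrow. N5 keeps the methylene group with the ester, N9 and N6 keep their methyl groups, and C2 and C3 keep their methyl group and hydrogen.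

The drawing leaves the energies of this path open. In what comes, the level is B3LYP-D3(BJ)/def2-SVP in the gas phase, the energies are given in electronic energy and a barrier is counted from the complex of the two partners, unless something else is named. Charges are IAO charges and bond orders are Wiberg bond orders in the IAO basis. The path has a single stage.

Look at the atom pairs N6-C3 and N5-C2: 4% of the way along the stretch of the path in which the bonds change, the electronic energy at B3LYP-D3(BJ)/def2-SVP in the gas phase lies 10.1 kcal/mol above the complex of the two partners; N6-C3 measures 2.55 Å (bond order 0.07), N5-C2 measures 2.65 Å (0.06).

Where does the transition state lie? 43% of the stretch of the path in which the bonds change lies before the transition state. How high is the barrier to reach it? The calculation gives a barrier of 17.9 kcal/mol in electronic energy above the complex of the two partners at B3LYP-D3(BJ)/def2-SVP in the gas phase. Beside it stands a barrier of 21.2 kcal/mol in electronic energy above the complex of the two partners at ωB97M-V/def2-TZVP//B3LYP-D3(BJ)/def2-SVP in the gas phase. How far have the two forming bonds come at the transition state? At the transition state the two forming bonds stand, on average, at 32% of their change in bond order; under 40% counts as early and over 60% as late, so it is early; the per cent of the stretch measures something else, the place on the way.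

Now look again at N6-C3 and N5-C2: 43% of the way along the stretch of the path in which the bonds change, the electronic energy at B3LYP-D3(BJ)/def2-SVP in the gas phase lies 17.9 kcal/mol above the complex of the two partners; N6-C3 measures 2.06 Å (bond order 0.37), N5-C2 measures 2.25 Å (0.29). From the point at 43% of that stretch the energy has 61.3 kcal/mol yet to fall to the minimum at the product end of the path. For the step as a whole the calculation gives a reaction energy of -43.4 kcal/mol in electronic energy between the minima at the two ends of the path at B3LYP-D3(BJ)/def2-SVP in the gas phase.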